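`C=[C:3]1[O:6][C:7](=O)[C@@:8]1(C)C(OC)OC`

What sits on the reacting atoms? The ring of the reactant has four members: C3, O6, C7 and C8. C3 carries a methylene group outside the ring, C7 carries a carbonyl oxygen, and C8 carries a methyl group and a dimethoxymethyl group. The step as drawn is `C=[C:3]1[O:6][C:7](=O)[C@@:8]1(C)C(OC)OC>>C=[C:3]=[O:6].COC(OC)[C:8](C)=[C:7]=O`. As drawn, from left to right, this step is a [2+2] cycloreversion of a 4-alkylidene beta-lactone to two ketenes. Two ring bonds break, C8-C3 and C7-O6. O6-C3 rises to a double bond, and C8-C7 rises to a double bond. C8 keeps its methyl and dimethoxymethyl groups in the second ketene.

What has to be known next? Two things: the cost of the climb, and the energy of the products. From the structures one would expect the barrier to be set by breaking two ring bonds. The groups on C8 were expected to push the ring toward opening. The forecaster reasoned that ketenes would run downhill into such a ring. The reverse should then be uphill, at the price of an ester and a ring. Substitution at C8 was thought to temper that climb.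

How high is the barrier, then? Energies are given in electronic energy at ωB97M-V/def2-TZVP//B3LYP-D3(BJ)/def2-SVP in the gas phase, unless something else is named, and a barrier is counted from the reactant at its lowest located minimum. The calculation finds a 49.9 kcal/mol barrier in electronic energy above the reactant at its lowest located minimum at ωB97M-V/def2-TZVP//B3LYP-D3(BJ)/def2-SVP in the gas phase. The blind forecast of 44.0 kcal/mol for the barrier in electronic energy above the reactant at its lowest located minimum at ωB97M-V/def2-TZVP//B3LYP-D3(BJ)/def2-SVP in the gas phase was 5.9 kcal/mol too low.

Is a bare electronic energy enough to quote? Zero-point energy is the vibrational energy that every molecule keeps even in its lowest state. Once that term enters, the step shows a 47.0 kcal/mol barrier in electronic energy with zero-point energy above the reactant at its lowest located minimum at ωB97M-V/def2-TZVP//B3LYP-D3(BJ)/def2-SVP in the gas phase. Next comes a 47.3 kcal/mol barrier in enthalpy above the reactant at its lowest located minimum at ωB97M-V/def2-TZVP//B3LYP-D3(BJ)/def2-SVP in the gas phase. After that stands a 46.5 kcal/mol barrier in free energy (harmonic, 1 atm) above the reactant at its lowest located minimum at ωB97M-V/def2-TZVP//B3LYP-D3(BJ)/def2-SVP in the gas phase. What of the standard state? Here the step has a 46.5 kcal/mol barrier in free energy (harmonic, 1 M) above the reactant at its lowest located minimum at ωB97M-V/def2-TZVP//B3LYP-D3(BJ)/def2-SVP in the gas phase. And the low modes? The step then shows a 46.6 kcal/mol barrier in free energy (low modes after Grimme, 1 atm) above the reactant at its lowest located minimum at ωB97M-V/def2-TZVP//B3LYP-D3(BJ)/def2-SVP in the gas phase. With both changes in place, there stands a 46.6 kcal/mol barrier in free energy (low modes after Grimme, 1 M) above the reactant at its lowest located minimum at ωB97M-V/def2-TZVP//B3LYP-D3(BJ)/def2-SVP in the gas phase.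

Does the answer hang on the choice of functional and basis? On the geometries optimised at B3LYP-D3(BJ)/def2-SVP, the saddle point's and those of the minima on both sides, the barrier in electronic energy above the reactant at its lowest located minimum in the gas phase comes to 48.5 kcal/mol at B3LYP-D3(BJ)/def2-SVP, 48.4 kcal/mol at M06-2X/6-311+G(d,p), 48.9 kcal/mol at M06-2X/def2-TZVP, 52.7 kcal/mol at PBE0-D3(BJ)/def2-SVP and 49.9 kcal/mol at ωB97M-V/def2-TZVP. How far does each move from the level of the geometry? In electronic energy in the gas phase, the change from B3LYP-D3(BJ)/def2-SVP to M06-2X/6-311+G(d,p)//B3LYP-D3(BJ)/def2-SVP moves the barrier, counted from the reactant at its lowest located minimum, by 0.1 kcal/mol, which counts as about the same. In electronic energy in the gas phase, the change from B3LYP-D3(BJ)/def2-SVP to M06-2X/def2-TZVP//B3LYP-D3(BJ)/def2-SVP moves the barrier, counted from the reactant at its lowest located minimum, by 0.4 kcal/mol, which counts as about the same. In electronic energy in the gas phase, the change from B3LYP-D3(BJ)/def2-SVP to PBE0-D3(BJ)/def2-SVP//B3LYP-D3(BJ)/def2-SVP raises the barrier, counted from the reactant at its lowest located minimum, by 4.2 kcal/mol.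

And a surrounding medium, asked about last? Going from the gas phase to a conductor-like polarizable continuum model of toluene at B3LYP-D3(BJ)/def2-SVP, in electronic energy, lowers the barrier, counted from the reactant at its lowest located minimum, by 2.7 kcal/mol, and going from the gas phase to the SMD (solvation model based on density) continuum model of toluene at B3LYP-D3(BJ)/def2-SVP, in electronic energy, lowers the barrier, counted from the reactant at its lowest located minimum, by 2.2 kcal/mol. Going from the gas phase to a conductor-like polarizable continuum model of acetonitrile at B3LYP-D3(BJ)/def2-SVP, in electronic energy, lowers the barrier, counted from the reactant at its lowest located minimum, by 5.0 kcal/mol, and going from the gas phase to the SMD (solvation model based on density) continuum model of acetonitrile at B3LYP-D3(BJ)/def2-SVP, in electronic energy, lowers the barrier, counted from the reactant at its lowest located minimum, by 5.0 kcal/mol.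

Where does the step lead? The path has a reaction energy in electronic energy between the minima at the two ends of the path at ωB97M-V/def2-TZVP//B3LYP-D3(BJ)/def2-SVP in the gas phase that comes to 24.9 kcal/mol. The geometry's own level gives a reaction energy in electronic energy between the minima at the two ends of the path at B3LYP-D3(BJ)/def2-SVP in the gas phase that comes to 23.7 kcal/mol. The two ketenes show a reaction energy in electronic energy between the separate, relaxed molecules of the two sides at ωB97M-V/def2-TZVP//B3LYP-D3(BJ)/def2-SVP in the gas phase that comes to 30.4 kcal/mol. The blind forecast of 17.0 kcal/mol for the reaction energy in electronic energy between the separate, relaxed molecules of the two sides at ωB97M-V/def2-TZVP//B3LYP-D3(BJ)/def2-SVP in the gas phase was 13.4 kcal/mol too low.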